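Notes on this step, as drawn: `c1ccc([C:7]#[N+:3][S-:6])cc1.c1cc([CH:1]=[CH2:4])cs1>>c1ccc([C:7]2=[N:3][S:6][CH2:4][C@H:1]2c2ccsc2)cc1`.

The forecaster thought at once of a dipole spread over the carbon-nitrogen-sulfur unit, with the vinyl group on the thiophene as the alkene it would add to.

The step drawn here, read from left to right, is a 1,3-dipolar cycloaddition of a nitrile sulfide to an alkene.

Partner A is `[S-:6][N+:3]#[C:7]c1ccccc1`, which bears N3, S6 and C7, and partner B is `[CH2:4]=[CH:1]c1ccsc1`, which bears C1 and C4.

Reading the drawing: in partner A the phenyl ring sits on C7, C7 is joined to N3, and N3 is joined to S6. In partner B the thiophene ring sits on C1, and C4 is the terminal methylene end of the double bond. Two bonds form, C7-C1 and S6-C4. C1-C4 drops to a single bond, and C7-N3 is drawn triple on the left and double on the right. The product carries one five-membered ring with a sulfur and a nitrogen next to each other in it. The phenyl and thiophene rings hang off that ring on neighbouring carbons.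

The forecaster reasoned that nitrile sulfides were high-energy, weakly bound dipoles. The barrier for adding one to a conjugated alkene should therefore be low. The thiophene ring on the alkene should narrow the gap to the dipole further, and the phenyl ring on C7 should add only modest conjugative stabilisation to the reactant. The forecaster inferred a single figure for the barrier from these points.

The forecaster argued that C7-C1 would join two small atoms with strong orbital overlap. That bond should be considerably shorter at the transition state than S6-C4. The large, diffuse sulfur would have to reach across a longer distance. It guessed a figure for each of the two lengths.

The forecaster pictured both bonds still long at the saddle point and the ring far from its final geometry. That should place the transition state early. A strongly exothermic ring closure should go along with an early transition state.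

Now the calculation. The path has a single stage.

What distance separates C7 and C1 at the saddle point? The optimised structure has a C7-C1 distance of 2.25 Å at the transition state. The forecast of 2.25 Å for C7-C1 proved exactly right, which counts as a hit.

On the sulfur side there is an S6-C4 distance of 2.54 Å. The forecast of 2.55 Å for S6-C4 proved 0.01 Å too long, which counts as a hit.

For scale, the finished ring has a C7-C1 distance of 1.54 Å at the product end of the path and an S6-C4 distance of 1.85 Å.

Next, the bonding. By bond order is meant the Wiberg bond order in the IAO basis, by charge the IAO charge, at B3LYP-D3(BJ)/def2-SVP. The two new contacts carry a C7-C1 bond order of 0.28 at the transition state and an S6-C4 bond order of 0.36. The old framework of the partners stands at a C7-N3 bond order of 2.15 and a C1-C4 bond order of 1.53. How far along is each new bond? C7-C1 has covered 30% of the way to its product bond order, and S6-C4 has covered 37% of the way to its product bond order. On average the two forming bonds stand at 33% of their change in bond order, and the calculation reports a synchronicity of 0.89 at the transition state. The blind forecast that the transition state would be early holds: the saddle point is early.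

Charge comes next, atom by atom, each set against its reactant value. Sulfur, as S6, carries a charge of -0.11 e on S6 at the reactant end of the path and then a charge of 0.05 e on S6 at the transition state. The alkene end bearing the thiophene has a charge of -0.13 e on C1 at the reactant end of the path and then a charge of -0.17 e on C1 at the transition state. Per molecule, partner A has given up 0.04 e of charge at the transition state, and partner B has taken up 0.04 e of charge at the transition state.

On to the energies. Unless something else is named, barriers are counted from the separated molecules and given in electronic energy, in the gas phase, at M06-2X/def2-TZVP//B3LYP-D3(BJ)/def2-SVP. For the whole step, the calculation arrives at a -43.5 kcal/mol reaction energy at M06-2X/def2-TZVP//B3LYP-D3(BJ)/def2-SVP in the gas phase, in electronic energy, between the separate, relaxed molecules of the two sides.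

On the split between distortion and interaction, the 18.9 kcal/mol of electronic energy to distort partner A, the 6.9 kcal/mol of electronic energy to distort partner B and the electronic interaction energy of -22.6 kcal/mol between them add up to the barrier of 3.2 kcal/mol in electronic energy above the separated molecules at B3LYP-D3(BJ)/def2-SVP in the gas phase.

A continuum medium is one more thing to note down. Going from the gas phase to the SMD (solvation model based on density) continuum model of toluene at B3LYP-D3(BJ)/def2-SVP, in electronic energy, raises the barrier, counted from the separated molecules, by 3.0 kcal/mol. For the other medium, going from the gas phase to the SMD (solvation model based on density) continuum model of acetonitrile at B3LYP-D3(BJ)/def2-SVP, in electronic energy, raises the barrier, counted from the separated molecules, by 3.8 kcal/mol.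

Last, the height of the climb itself across the methods. Keeping the structures of the saddle point and of the minima on both sides as B3LYP-D3(BJ)/def2-SVP gave them, the barrier in electronic energy above the separated molecules in the gas phase is 3.2 kcal/mol at B3LYP-D3(BJ)/def2-SVP, 3.4 kcal/mol at B3LYP-D3(BJ)/6-31G(d), 6.0 kcal/mol at B3LYP-D3(BJ)/def2-TZVP, 7.8 kcal/mol at ωB97X-D/6-311+G(d,p) and 8.9 kcal/mol at M06-2X/def2-TZVP. The blind forecast of 9.0 kcal/mol for the barrier in electronic energy above the separated molecules at M06-2X/def2-TZVP//B3LYP-D3(BJ)/def2-SVP in the gas phase proved 0.1 kcal/mol too high, which counts as a hit.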